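What stands on the carbon that reacts? The step as drawn is `CC[O:4][C@:1]1(CCC(C)C)[N:8]=[N:5]1>>CC[O:4][C:1]CCC(C)C.[N:8]#[N:5]`. The step drawn here, read from left to right, is a loss of dinitrogen from a diazirine to a carbene.

Which atoms make up the reactant `CC[O:4][C:1]1(CCC(C)C)[N:8]=[N:5]1`? Its ring has three members: C1, N5 and N8. N5 and N8 are joined by a double bond and carry no substituent. C1 holds two groups outside the ring and no hydrogen. One is an ethoxy group, attached through O4. The other is an isopentyl chain, attached through a methylene carbon, with two methylene units between C1 and the isopropyl end.

Which bonds change? C1-N8 breaks and C1-N5 breaks in the same step, and the ring is lost. N8-N5 rises to a triple bond.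

What is new in the products? In `CC[O:4][C:1]CCC(C)C`, C1 has two bonds left, one to O4 and one to the methylene of the chain. N8 and N5 make up the separate molecule `N#N`.

Electronic energies in the gas phase, barriers from the reactant at its lowest located minimum; both levels on geometries from B3LYP-D3(BJ)/def2-SVP. +1.0 kcal/mol: by so much this step's barrier moves from B3LYP-D3(BJ)/def2-SVP, 27.6 kcal/mol, to ωB97M-V/def2-TZVP, 28.6 kcal/mol. Its class, 57 steps computed alike, has a median of +1.5 kcal/mol for that change, with eight of ten from -0.2 kcal/mol to +2.7 kcal/mol: this step lies inside that span. The class's median move, +1.5 kcal/mol, is smaller than the allowance, so it is the allowance that counts; the barrier at ωB97M-V/def2-TZVP of a next step computed alike is estimated by its barrier at B3LYP-D3(BJ)/def2-SVP with the class's median added, give or take 1.7 kcal/mol: eight of ten or more of the counted steps lay inside. If nothing is added, this step's barrier at B3LYP-D3(BJ)/def2-SVP is 1.0 kcal/mol off the one at ωB97M-V/def2-TZVP; with the median added the sum reads 29.1 kcal/mol and misses by 0.5 kcal/mol: within the allowance. The 57 steps counted do not include this step.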